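A: The step as drawn is `c1cc(OCCc2c(oc(-c3ccccc3)n2)C)ccc1C[C@]1(OC=CC=C1)[C:5](=O)[O-:7].c1cc(ccc1[CH2:1][Br:2])F>>c1c(-c2oc(c(n2)CCOc2ccc(cc2)C[C@]2([C:5](=O)[O:7][CH2:1]c3ccc(F)cc3)C=CC=CO2)C)cccc1.[Br-:2]`. The forecaster reasoned that O7 would attack C1 from the side opposite the bromine.

B: Which atoms are involved, going by the drawing?

A: O7 is a carboxylate oxygen on C5. C1 is the methylene carbon that bears bromine and the fluorophenyl ring. Two bonds change as drawn: O7-C1 forms and C1-Br2 breaks.

B: What did the forecaster make of the nucleophile?

A: The forecaster judged the carboxylate to be a delocalised and fairly weak nucleophile, but it reasoned that this anion would be bare.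

B: And the carbon under attack?

A: The forecaster reasoned that the ring at C1 should lower the barrier, since it would overlap with the p-type orbital developing there.

B: What about the two bond lengths?

A: Bromide was thought to be a good leaving group, and the forecaster reasoned that the transition state would be somewhat early. It expected C1-Br2 to be stretched and O7-C1 to be long at that point.

B: Did it weigh anything else for the barrier?

A: The forecaster assumed that both partners would be associated beforehand. It reasoned that the tight alignment should cost some entropy, and it inferred a figure for the barrier from that.

B: Now to the calculation. What is the step called?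

A: The step is an SN2 attack on an alkyl halide by a carboxylate. Both energies and geometries were computed with a neural network potential, OrbMol v2. Values are gas-phase free energy (1 atm, 298 K, Grimme's treatment of low modes), counted from the two partners' complex, unless said otherwise.

B: How high is the step?

A: The calculation arrives at a barrier that comes to 12.0 kcal/mol. The blind forecast of 12.0 kcal/mol for the barrier was right to the printed digit. A single initial conformer stands behind the barrier.

B: What do the bonds look like at the saddle point?

A: GFN2-xTB yielded charges and Wiberg bond orders. The saddle point carries a bond order of 0.26 for O7-C1 in the transition state, a bond order of 0.52 for C1-Br2 and a bond order of 1.40 for C5-O7.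

B: Now the lengths, with the carbon-bromine bond.

A: The reactant side has C1-Br2 at 1.98 Å at the path's reactant end, and the computed saddle point has a C1-Br2 length of 2.42 Å at the saddle. The guess of 2.35 Å for C1-Br2 turned out 0.07 Å too short.

B: And the new carbon-oxygen bond?

A: The product side has O7-C1 at 1.44 Å at the path's product end, and the saddle point has an O7-C1 distance of 2.11 Å in the transition state. The forecast of 2.05 Å for O7-C1 was 0.06 Å too short. The potential was fitted to ωB97M-V with def2-TZVPD.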